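The forecaster could see the structures, the list of bonds that change, the level and the medium, and it could see no number of the calculation. The structures are these: `CC(C)(O)[C:6](O)([O:1][CH3:9])[O:4]C>>C[O:4][CH3:9].CC(C)(O)[C:6](O)=[O:1]`. The carbon C6 carries a hydroxyl group, the two oxygens O1 and O4, and a carbon that bears two methyl groups and a hydroxyl group. O1 is joined to the methyl carbon C9, and O4 to a second methyl group. Read across the arrow, C9-O4 forms, O1-C9 breaks, C6-O4 breaks, and C6-O1 rises to a double bond. The reacting atoms form a ring of four atoms at the transition state.

The forecaster pictured one motion in which C9 passes from O1 to O4 while O1 collapses onto C6. It reasoned that the methyl group could not adopt a linear arrangement between the two oxygens. It thought that both partial bonds to the methyl carbon would be long and weak at once. The forecaster concluded that the methyl shift would carry the main cost of the barrier, and it inferred its figure from that cost. The forecaster expected C6-O4 to be stretched but unbroken at the transition state, since O4 would still need an anchor while it began bonding to the methyl. The forecaster expected C9-O4 to be long at that point. It reasoned that the symmetric nature of a methyl transfer should keep the transition state balanced, and it concluded that the saddle point would be central.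

The climb comes next, and what follows is electronic energy at ωB97M-V/def2-TZVP on geometries from B3LYP-D3(BJ)/def2-SVP in the gas phase wherever nothing else is named, with each barrier counted from the minimum at the reactant end of the path. For the step at hand, keeping the structures of the saddle point and of the minima on both sides as B3LYP-D3(BJ)/def2-SVP gave them, the barrier in electronic energy above the minimum at the reactant end of the path in the gas phase is 76.1 kcal/mol at B3LYP-D3(BJ)/def2-SVP, 81.9 kcal/mol at M06-2X/def2-TZVP and 77.1 kcal/mol at ωB97M-V/def2-TZVP. The blind forecast of 57.0 kcal/mol for the barrier in electronic energy above the minimum at the reactant end of the path at ωB97M-V/def2-TZVP//B3LYP-D3(BJ)/def2-SVP in the gas phase came out 20.1 kcal/mol too low. The same path carries a -3.7 kcal/mol reaction energy in electronic energy between the minima at the two ends of the path at ωB97M-V/def2-TZVP//B3LYP-D3(BJ)/def2-SVP in the gas phase.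

Now the geometry, beginning with the bond that joins O4 to the central carbon. The optimised structures have C6-O4 measuring 1.40 Å at the reactant end of the path and C6-O4 measuring 1.50 Å at the transition state. The forecast of 1.98 Å for C6-O4 came out 0.48 Å too long. The bond that O4 makes to the methyl carbon appears in the computed structures with C9-O4 measuring 1.41 Å at the product end of the path and C9-O4 measuring 2.06 Å at the transition state. The forecast of 2.05 Å for C9-O4 came out 0.01 Å too short, which counts as a hit. On the other side of the methyl carbon, the calculation has O1-C9 measuring 1.42 Å at the reactant end of the path and O1-C9 measuring 2.20 Å at the transition state. At the saddle point, O1-C9 at the transition state, 2.20 Å, is longer than C9-O4, 2.06 Å.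

How far the bonds have come is the remaining question, and bond orders are Wiberg bond orders in the IAO basis and charges are IAO charges, at B3LYP-D3(BJ)/def2-SVP. The saddle point carries a bond order of 0.40 for C9-O4 at the transition state, a bond order of 0.38 for O1-C9 and a bond order of 0.75 for C6-O4. The bond from C6 to O1 stands there with a bond order of 1.23 for C6-O1. The oxygen O1 has a charge of -0.42 e on O1 at the reactant end of the path and a charge of -0.60 e on O1 at the transition state. Expressed as progress, O1-C9 stands at 61% of its change in bond order, and C6-O4 stands at 21% of its change in bond order. On the forming side, C9-O4 stands at 40% of its change in bond order. The path runs in one stage, and along the path O1-C9 changes before C6-O4. Across the whole step, the three forming and breaking bonds have made 41% of their change in bond order on average at the transition state. The blind forecast that the transition state would be central holds: the saddle point is central.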